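`CC(C)(C(F)(F)F)[C:7]#[CH:6].C1CO[BH:5]O1`

Bonds to keep track of: C7-B5 and C6-H5 have to be made and B5-H5 has to be broken, all in `CC(C)(C(F)(F)F)[C:7]#[CH:6].C1CO[BH:5]O1>>CC(C)(C(F)(F)F)[C:7](=[CH2:6])[B:5]1OCCO1`. The step drawn here, read from left to right, is a hydroboration of an alkyne by a free monomeric borane, boron and hydrogen adding to one side over four centres.

Two molecules stand on the left. The alkyne `[CH:6]#[C:7]C(C)(C)C(F)(F)F` has its triple bond between C7 and C6, at the end of the chain. C6 is the end carbon and carries one hydrogen of its own. C7 is the inner carbon, and what it carries is a tertiary alkyl group: a quaternary carbon bearing two methyl groups and a trifluoromethyl group. Worth noting for later: the trifluoromethyl carbon is two bonds from C7 and three from C6. The borane `[BH:5]1OCCO1` is a five-membered ring of B5, two oxygens and two methylene carbons. B5 is bonded to both ring oxygens and to H5, its one hydrogen.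

One molecule stands on the right, `[CH2:6]=[C:7]([B:5]1OCCO1)C(C)(C)C(F)(F)F`. Boron is on the inner carbon: B5 is attached at C7, right beside the tertiary alkyl group, and the end carbon has taken H5. C6 is now a methylene end with two hydrogens, the former H5 and the one it had from the start. C7-C6, triple in the alkyne, is drawn double in the product.

Each reaction energy is the difference between the separate, relaxed molecules of the two sides: what the product side has, less what the reactant side has; a single level serves throughout, B3LYP-D3(BJ)/def2-SVP in the gas phase, for geometries and harmonic frequencies too; throughout this class two molecules become one. This step has an electronic reaction energy of -52.3 kcal/mol; with zero-point energy it stands at -48.4 kcal/mol: a correction of +3.9 kcal/mol. Zero-point energy is what vibrations hold even at absolute zero; where two molecules join, part of their translation and rotation turns into new vibrations, which add to the product side's zero-point energy. Over all 22,029 computed steps in which two molecules become one, whatever their class, none larger than 28 non-hydrogen atoms, the median of the corrections is +4.5 kcal/mol and four in five fall between +3.4 kcal/mol and +5.6 kcal/mol; a step of an unknown class can go by this: add 4.5 kcal/mol to its electronic reaction energy, give or take 1.1 kcal/mol. That margin comes from the classes counted, most of them cycloadditions, and holds less often outside them. Narrowed to this class (104 counted steps) the median correction is +4.4 kcal/mol and four in five fall between +3.8 kcal/mol and +4.6 kcal/mol; this step lies inside that range. On a further step of the class the estimate of the reaction energy with zero-point energy is its electronic reaction energy plus 4.4 kcal/mol, give or take 0.6 kcal/mol, as far as that range reaches from the median; the margins told here describe the correction's spread, not the reaction energy's accuracy. Here the rule by the count of molecules yields -47.8 kcal/mol and the calculation -48.4 kcal/mol: a gap of 0.6 kcal/mol, inside that rule's margin of 1.1 kcal/mol. The class's rule yields -52.3 kcal/mol plus 4.4 kcal/mol, that is -47.9 kcal/mol, and leaves 0.5 kcal/mol to the computed -48.4 kcal/mol: inside the class's margin of 0.6 kcal/mol; of the two the class's rule lands nearer.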